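Notes on one pair: `CC(=O)N/[C:4](=[CH:1]/[CH:3]=[CH2:6])[CH:2]=[CH2:5]>>CC(=O)N[C:4]1=[CH:2][CH2:5][CH2:6][CH:3]=[CH:1]1` and `N#Cc1cccc(/[C:4](=[CH:1]/[CH:3]=[CH2:6])[CH:2]=[CH2:5])c1>>N#Cc1cccc([C:4]2=[CH:2][CH2:5][CH2:6][CH:3]=[CH:1]2)c1`. The pair shown is made of two reactions of a single class: from left to right as drawn, a 6 pi electrocyclic ring closure each time.

Same in both: six carbons carrying the same labels, and the same bond changes between them. On the left-hand side of each reaction these carbons make up an open chain, in the order C5, C2, C4, C1, C3, C6, with double bonds at C2-C5, C1-C4 and C6-C3. On the right-hand side they make up a six-membered ring with two double bonds. C6-C5 is the new bond: it joins the two ends of the chain, so a ring closes. Nothing breaks as drawn. C2-C5 drops to a single bond, and so do C1-C4 and C6-C3. C3-C1 rises to a double bond, and so does C4-C2.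

The one thing changed from member to member is the group on C4. In the acetamido member that is the acetamido group, bonded to C4 through its nitrogen. In the 3-cyanophenyl member it is the 3-cyanophenyl group, bonded to C4 through a ring carbon; its cyano group stands on the phenyl ring with one ring carbon between it and that bonded ring carbon. On both sides of both reactions the group stands directly on C4, an atom whose bonds change. C2 lies between C4 and C5, and C1 and C3 lie between C4 and C6, so C4 is neither end of the new bond.

Two reaction energies within 1.0 kcal/mol of each other are too close to call; otherwise the more negative one is named as the lower; either member's reaction energy is a difference between the reactant and the product, each at its lowest located minimum: right-hand side less left-hand side; neither the kind of energy nor the medium changes: each number is an electronic reaction energy in the gas phase; the same structures, those optimised at B3LYP-D3(BJ)/def2-SVP, are used at both levels.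

For the reaction energy at B3LYP-D3(BJ)/def2-SVP the calculation returns -17.6 kcal/mol for the acetamido member and -18.8 kcal/mol for the 3-cyanophenyl member; the two differ by 1.2 kcal/mol, with the 3-cyanophenyl member the lower.

The acetamido member has a reaction energy of -14.6 kcal/mol at B3LYP-D3(BJ)/def2-TZVP, the 3-cyanophenyl member one of -15.5 kcal/mol: a difference of 0.9 kcal/mol, too close to call.

Subtracting the acetamido member's reaction energy from the 3-cyanophenyl member's gives the energy of a formal exchange: the 3-cyanophenyl member's reaction forwards, the acetamido member's backwards.

From B3LYP-D3(BJ)/def2-SVP to B3LYP-D3(BJ)/def2-TZVP, +3.0 kcal/mol is the shift of the acetamido member's reaction energy and +3.3 kcal/mol that of the 3-cyanophenyl member's; that takes the difference from -1.2 kcal/mol to -0.9 kcal/mol: a change of 0.3 kcal/mol.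

From 88 reactions of this class 108 pairs were formed and counted: 0.5 kcal/mol is the median size of a difference's change, 3.0 kcal/mol that of a reaction energy's shift; in eight pairs out of ten the change is 0.8 kcal/mol or less; 81 pairs can be ranked at B3LYP-D3(BJ)/def2-SVP, and at B3LYP-D3(BJ)/def2-TZVP the ranking is unchanged in 63, reversed in none and lost, as too close, in 18; that count includes this pair.

In the case of one more pair from this class, no correction is applied: the difference at B3LYP-D3(BJ)/def2-SVP is taken over at B3LYP-D3(BJ)/def2-TZVP, and eight times out of ten that misses by 0.8 kcal/mol or less; the lower member stays the lower in 63 of 81 pairs that can be ranked; one reaction energy alone shifts by 3.0 kcal/mol in the median, at least double the 0.5 kcal/mol of a difference; agreement between the two settings is counted; the accuracy of either level is a separate matter.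

In this pair the difference changes by 0.3 kcal/mol, within the rule's 0.8 kcal/mol; the ranking that can be given at B3LYP-D3(BJ)/def2-SVP, with the 3-cyanophenyl member lower, is too close to call at B3LYP-D3(BJ)/def2-TZVP.

How often such an estimate holds was counted on some computed cases of the class; for further cases it may hold less often.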